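The forecaster saw the two drawn structures, the list of bonds that change, the level and the medium; it saw no geometry of the saddle point and no energy. The step is `C=[C:1](C/[CH:4]=[C:9](\N)O)[CH2:7]O>>C=[C:1]1C[CH:4]1[C:9](N)(O)[CH2:7]O`. In the reactant `C=[C:1](C/[CH:4]=[C:9](\N)O)[CH2:7]O`, C1 bears a terminal methylene group and the hydroxymethyl carbon C7, and one methylene group links C1 to C4. C4 is doubly bonded to C9, which carries an amino group and a hydroxy group. In the product `C=[C:1]1C[CH:4]1[C:9](N)(O)[CH2:7]O`, C1, the linking methylene carbon and C4 make up a three-membered ring. C7 is bonded to C9 there, and C9 has four single bonds. Between the two pictures C7-C9 forms, C1-C4 forms and C7-C1 breaks. The four labelled atoms make up a ring of four at the transition state.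

The forecaster pictured the step as the shift of a saturated carbon joined to a ring closure. It reasoned that the amino and hydroxy groups on C9 would push electron density toward C4, so that C4 should reach for C1 as C7-C1 gives. The forecaster judged that the hydroxy group on C7 would help the migrating carbon only mildly. It argued that two sigma bonds would have to be reorganised in a cyclic array of four heavy atoms with poor orbital alignment, and that the cost of the small ring would be paid at the transition state. The barrier was therefore expected to be that of a difficult thermal rearrangement. For the geometry, the forecaster assumed that the forming C1-C4 bond and the breaking C7-C1 bond would both stand at intermediate lengths close to each other. It reasoned that the two sides should be roughly balanced in energy, so the transition state was expected to be central.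

The geometry of the saddle point comes next: the calculation gives C7-C9 at 2.45 Å and C1-C4 at 1.50 Å and C7-C1 at 2.07 Å at the transition state. On what bond order and charge mean in this text: the bond orders are of Wiberg's kind, in the IAO basis and the charges are IAO charges, at B3LYP-D3(BJ)/def2-SVP on the data set's geometries. For the ring-closing bond the calculation gives a C1-C4 bond order of 0.89 at the transition state, and for the breaking bond a C7-C1 bond order of 0.43. The bond from the migrating carbon to its new partner has a C7-C9 bond order of 0.27. On the shares of change: C1-C4 has made 89% of its change in bond order, and C7-C9 has made 28% of its change in bond order. For the bond that breaks, C7-C1 has made 57% of its change in bond order. Over all of them, on average the three forming and breaking bonds stand at 58% of their change in bond order. The calculation also gives a synchronicity of 0.74 at the transition state. The charges at the two ends of the former double bond are C9 with a charge of 0.32 e at the transition state and C4 with a charge of -0.19 e.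

The question of height needs a convention: the level is B3LYP-D3/TZVP in the gas phase and the energies are given in electronic energy, unless something else is named; a barrier is counted from the reactant as the data set optimised it on its own. The RGD1 data set reports no path followed from this saddle point at a DFT level; it assigned the saddle point to this reaction with a trained classifier; the energies, at B3LYP-D3/TZVP, are the set's own, and the bond orders and charges are ours, at B3LYP-D3(BJ)/def2-SVP on the set's geometries. The calculation gives a barrier of 95.9 kcal/mol in electronic energy at B3LYP-D3/TZVP in the gas phase (above the reactant as the data set optimised it on its own). Between the two sides it gives a 20.1 kcal/mol reaction energy in electronic energy at B3LYP-D3/TZVP in the gas phase (between the molecules of the two sides, each as the data set optimised it on its own). At this level the calculation puts the step further uphill than the rough balance that the forecaster expected. For the back reaction it gives a reverse barrier of 75.7 kcal/mol in electronic energy at B3LYP-D3/TZVP in the gas phase (above the product as the data set optimised it on its own).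

On the barrier: the blind forecast of 68.0 kcal/mol for the barrier in electronic energy at B3LYP-D3/TZVP in the gas phase (above the reactant as the data set optimised it on its own) lies 27.9 kcal/mol under the calculated value. On the ring-closing bond: the blind forecast of 2.10 Å for C1-C4 at the transition state is 0.60 Å longer than the calculated value. On the breaking bond: the forecast of 2.05 Å for C7-C1 is 0.02 Å shorter than the calculated value and counts as a hit. On the position of the saddle point: the blind forecast that the transition state would be central holds: this is a central transition state.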